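Question: how high is the barrier for the addition of `[CH:1]#[N+:3][NH-:5]` to `[CH2:7]=[C:2](NC(C)=O)C(=O)OC`, and what has to be named along with the number?

As drawn, the three-atom partner is the chain C1, N3, N5: C1 carries one hydrogen, N3 the formal positive charge, N5 one hydrogen and the formal negative charge. In the alkene, C2 carries a methyl ester group and an acetamido group, while C7 is a plain methylene end. C1-C2 forms and N5-C7 forms, which closes the ring of the product `COC(=O)[C@:2]1(NC(C)=O)[CH:1]=[N:3][NH:5][CH2:7]1`. The bond C1-N3 drops to a double bond, and C2-C7 drops to a single bond. The reacting atoms form a ring of five atoms at the transition state, with the ester carbonyl group s-trans to the reacting double bond C2-C7. C2 ends with four substituents other than hydrogen.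

The forecaster reasoned that two new sigma bonds are paid for by two pi bonds and that no bond is wholly broken. It reasoned that the dipole is a high-energy species, so the product should lie well below the reactants. The forecaster thought that the quaternary centre at C2 and the lost conjugation of the ester and the amide with the alkene would add to the cost of the saddle point. It therefore expected a barrier somewhat above that of an unhindered terminal alkene.

Before any energy the convention must be fixed: what follows is electronic energy at ωB97M-V/def2-TZVP on geometries from B3LYP-D3(BJ)/def2-SVP in the gas phase wherever nothing else is named, with each barrier counted from the separated molecules. On these terms the calculation finds a barrier of 5.2 kcal/mol in electronic energy above the separated molecules at ωB97M-V/def2-TZVP//B3LYP-D3(BJ)/def2-SVP in the gas phase. The blind forecast of 11.0 kcal/mol for the barrier in electronic energy above the separated molecules at ωB97M-V/def2-TZVP//B3LYP-D3(BJ)/def2-SVP in the gas phase came out 5.8 kcal/mol too high. The product side comes with a reaction energy of -61.4 kcal/mol in electronic energy between the separate, relaxed molecules of the two sides at ωB97M-V/def2-TZVP//B3LYP-D3(BJ)/def2-SVP in the gas phase. As to this second quantity, the blind forecast of -47.0 kcal/mol for the reaction energy in electronic energy between the separate, relaxed molecules of the two sides at ωB97M-V/def2-TZVP//B3LYP-D3(BJ)/def2-SVP in the gas phase came out 14.4 kcal/mol too high.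

Next, the starting point of the count. The two partners form a complex on the way to the saddle point, and the same saddle point then stands at a barrier of 12.4 kcal/mol in electronic energy above the complex of the two partners at ωB97M-V/def2-TZVP//B3LYP-D3(BJ)/def2-SVP in the gas phase. At the level of the geometries, counted from the complex of the two partners the barrier in electronic energy at B3LYP-D3(BJ)/def2-SVP in the gas phase is 9.8 kcal/mol higher than counted from the separated molecules. One caution: in a basis of this size each partner borrows the other's basis functions once the two are close, which lowers the complex and the transition state by a few kcal/mol against the separated molecules (basis-set superposition).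

Last, the level of theory on unchanged geometries: with the saddle point and the minima on both sides kept as optimised at B3LYP-D3(BJ)/def2-SVP, the barrier in electronic energy above the separated molecules in the gas phase comes to 1.4 kcal/mol at B3LYP-D3(BJ)/def2-SVP, 0.1 kcal/mol at B3LYP-D3(BJ)/6-31G(d), 4.7 kcal/mol at B3LYP-D3(BJ)/def2-TZVP, 3.4 kcal/mol at M06-2X/6-311+G(d,p) and 5.2 kcal/mol at ωB97M-V/def2-TZVP. Taken one by one against the geometry's own level, set against B3LYP-D3(BJ)/def2-SVP, B3LYP-D3(BJ)/6-31G(d)//B3LYP-D3(BJ)/def2-SVP lowers the barrier, counted from the separated molecules, by 1.3 kcal/mol, both in electronic energy in the gas phase. With the other basis, set against B3LYP-D3(BJ)/def2-SVP, B3LYP-D3(BJ)/def2-TZVP//B3LYP-D3(BJ)/def2-SVP raises the barrier, counted from the separated molecules, by 3.2 kcal/mol, both in electronic energy in the gas phase. For the remaining functional with a shift of its own, set against B3LYP-D3(BJ)/def2-SVP, M06-2X/6-311+G(d,p)//B3LYP-D3(BJ)/def2-SVP raises the barrier, counted from the separated molecules, by 2.0 kcal/mol, both in electronic energy in the gas phase.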